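`COC(=O)O[C:5]1=[CH:3][C@@:2](C)([C:4](C)=O)[CH:8]=[CH:7]1`

Two groups sit on the ring carbon C2, a methyl group and an acetyl group, and the reaction as drawn is `COC(=O)O[C:5]1=[CH:3][C@@:2](C)([C:4](C)=O)[CH:8]=[CH:7]1>>COC(=O)O[C:5]1=[CH:7][C@H:8]([C:4](C)=O)[C:2](C)=[CH:3]1`. The step drawn here, read from left to right, is a [1,5]-sigmatropic shift of an acyl group around a cyclopentadiene ring. The reactant is a cyclopentadiene whose five ring carbons run C5, C3, C2, C8, C7. C2 is its one saturated ring carbon: it bears no hydrogen, and its four bonds go to the methyl carbon, to the acetyl carbonyl carbon C4, and to the ring neighbours C3 and C8. The ring double bonds are C5-C3 and C8-C7, linked by the single bond C7-C5. C3, C8 and C7 each carry one hydrogen. C5 carries a methyl carbonate group through an oxygen atom, and C3 lies between C5 and C2. C4 bears a methyl group and the carbonyl oxygen, and stays part of the acetyl group in both structures. The acetyl group passes from C2 to its ring neighbour C8: C4-C2 breaks and C4-C8 forms. In the ring, C2-C3 rises to a double bond and C7-C5 rises to a double bond, while C8-C7 drops to a single bond and C5-C3 drops to a single bond. The product `COC(=O)O[C:5]1=[CH:7][C@H:8]([C:4](C)=O)[C:2](C)=[CH:3]1` is again a cyclopentadiene with five ring carbons. Its saturated ring carbon is now C8, which bears the acetyl group and a hydrogen, while C2 bears the methyl group alone and C5 still bears the methyl carbonate group. Both barriers are electronic energies in the gas phase, counted from the reactant at its lowest located minimum, on geometries from B3LYP-D3(BJ)/def2-SVP. This step's barrier reads 19.5 kcal/mol at B3LYP/def2-SVP and 19.3 kcal/mol at B3LYP-D3(BJ)/def2-SVP, a move by -0.2 kcal/mol. That move has a median of +0.4 kcal/mol in its class (136 steps computed alike) and runs from -0.3 kcal/mol to +1.2 kcal/mol in eight of ten: this step lies inside that span. A small median move, +0.4 kcal/mol: what counts on a next step of this class computed alike is the allowance, 0.8 kcal/mol around the barrier at B3LYP/def2-SVP with the median added: it held in eight of ten or more of these steps. On this step itself 19.5 kcal/mol with the median added gives 19.9 kcal/mol, 0.6 kcal/mol from the 19.3 kcal/mol at B3LYP-D3(BJ)/def2-SVP: within that allowance; taken as it is, the barrier at B3LYP/def2-SVP misses that at B3LYP-D3(BJ)/def2-SVP by 0.2 kcal/mol; this step is one of the 136 steps counted.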